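In the step `[RhH:1]<-1(<-[C-:3]#[O+])(<-[CH2:4]=[CH:5]1CO/N=C/[C@@H]1[C@H]2CCN(C1)C2)(<-[C-]#[O+])<-[P](C(C)C)(C(C)C)C(C)C>>[Rh:1](<-[C-:3]#[O+])(<-[P](C(C)C)(C(C)C)C(C)C)([C@@H:5]([CH3:4])CO/N=C/[C@H]1CN2CC[C@H]1C2)<-[C-]#[O+]`, in the drawing C4-H1 forms while Rh1-H1 and Rh1-C4 break. As drawn, the step is an insertion of an alkene into a rhodium-hydrogen bond that gives the branched alkyl. In the starting complex Rh1 bears triisopropylphosphine and two carbon monoxide ligands. C3 belongs to a carbon monoxide ligand, C4 is the terminal alkene carbon, and C5 carries an oxymethylene arm whose oxygen joins an oxime leading to a bicyclic amine cage. The alkene starts turned across the bond from Rh1 to H1 and must line up on the way. A neural network potential named OrbMol v2 supplied both energies and geometries.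

Given a note on the starting form, the drawing and the kind of step, and no number, the forecaster took the metal for a saturated hydride with the alkene in the trigonal plane and H1 axial. It reasoned that the alkene had to turn about its axis to the metal, giving up some electron return from the metal, and it counted that cost in the barrier. The carbon monoxide ligands, it judged, drew electron density away and loosened the hydride, while the strongly donating phosphine enriched the metal and helped it hold the alkene. Placing the metal on C5 looked like the more crowded outcome, with the oxymethylene arm beside the phosphine, although the oxygen on that arm seemed likely to offset part of the penalty, and the distant cage and oxime seemed to matter little. It pictured the saddle point steadied by an incipient contact between the metal and the new methyl group. Because such hydride migrations tend to be easy, it looked for a moderate barrier, raised a little by the turn and the branched crowding. It placed the saddle point early to central, with Rh1-H1 stretched only slightly and C4-H1 still long within a tight arrangement around the metal.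

The geometry comes first. In the starting form Rh1-H1 is 1.56 Å, at the top of the barrier 1.63 Å, and for Rh1-H1 in the transition state the guess, 1.63 Å, equals what was computed. C4-H1 passes from 1.55 Å at the top of the barrier to 1.09 Å in the final form; the guess of 1.70 Å for C4-H1 at the transition state ended up 0.15 Å too long. Rh1-C4 comes to 2.25 Å at the top of the barrier, and at the top of the barrier Rh1-C5 reads 2.15 Å. C5-C4 passes from 1.39 Å in the starting form to 1.43 Å at the top of the barrier and to 1.53 Å in the final form. The angle Rh1-H1-C4 measures 90° at the top of the barrier, and the angle C5-Rh1-H1 measures 76° at the top of the barrier. In the starting form Rh1-C3 is 1.94 Å, at the top of the barrier 1.98 Å.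

OrbMol v2 imitates ωB97M-V/def2-TZVPD; a small network taught at this level on like steps corrected its electronic energies. The energetic account rests on those corrected values. Barriers start from the first minimum, in gas-phase electronic energy. The step climbs over a 16.6 kcal/mol barrier. The barrier comes from a single starting conformer. End minus start is -0.4 kcal/mol, too little to call one the lower. On the barrier the forecaster offered 12.0 kcal/mol, which is 4.6 kcal/mol too low. Zero-point energy is left out of the electronic energies, and a hydrogen moves in this step, and no rearranged form was computed.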